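Look at the two reactants as drawn: `CC(=O)[N:9]=[C:2]=O` and methane, `[CH4:7]`. In the first one N9 sits between two carbons. On one side it carries an acetyl group; on the other it is doubly bonded to C2, and C2 is in turn doubly bonded to an oxygen. Methane brings C7 and four hydrogens, of which H7 is the one that counts. The product is `CC(=O)[NH:9][C:2]([CH3:7])=O`, a single molecule in which N9 bears two acetyl groups and the former H7.

Which bonds have to change? You can read them off by setting the two drawings side by side. C7-C2 forms. N9-H7 forms. C7-H7 breaks. The bond N9-C2 drops to a single bond. Count the reacting atoms, C7, H7, N9 and C2, and you see that they make a ring of four atoms at the transition state.

What would you expect from the structures alone? A forecaster who saw no number reasoned that the acetyl group pulls electron density from N9 and so sharpens the appetite of C2 for a carbon partner. The forecaster argued that the same acetyl group should make N9 a poor acceptor for H7. It reasoned that methane offers a very strong and unpolarised bond to hydrogen, and that a ring of four atoms would give poor overlap with the pi systems of the cumulene. From all this the forecaster expected a very high barrier. For the geometry, the forecaster pictured a bond from C7 to H7 that is clearly stretched, while the new bond from N9 to H7 was expected to be still long. The forecaster reasoned that a bond between nitrogen and hydrogen is short at equilibrium, so that such a distance should mean less progress in bond order than the rupture at C7 has made.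

Now the saddle point itself. How long are the three bonds there? The calculation gives 1.95 Å for C7-C2 and 1.37 Å for N9-H7 and 1.34 Å for C7-H7 at the transition state. On the new bond to nitrogen: the forecast of 1.32 Å for N9-H7 came out 0.05 Å too short, which counts as a hit. On the breaking bond of methane: the forecast of 1.38 Å for C7-H7 came out 0.04 Å too long, which counts as a hit.

How far has each bond come? A word on the measures before you read them: the charges are IAO charges and the bond orders are of Wiberg's kind, in the IAO basis, at B3LYP-D3(BJ)/def2-SVP on the data set's geometries. On the carbon-carbon bond: C7-C2 has made 46% of its change in bond order at the transition state. On the two bonds to the hydrogen: N9-H7 has made 38% of its change in bond order, and C7-H7 has made 62% of its change in bond order. On these two bonds to H7: the blind forecast that C7-H7 would be further along than N9-H7 at the transition state holds: at the transition state, C7-H7 is further along than N9-H7. And the ring as a whole? The three forming and breaking bonds have made 49% of their change in bond order on average at the transition state, and the saddle point is central.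

Where does the charge sit in this ring? The calculation finds C7 with a charge of -0.61 e at the transition state and H7 with a charge of 0.32 e. On the other partner it finds N9 with a charge of -0.42 e and C2 with a charge of 0.50 e.

Now you can ask for energies, and the convention comes with them: unless something else is named, an energy here is an electronic energy at B3LYP-D3/TZVP in the gas phase, and a barrier is counted from the separate reactants, each as the data set optimised it on its own. Bond orders and charges are ours, at B3LYP-D3(BJ)/def2-SVP on the geometries of the RGD1 data set; the energies are that set's own, at B3LYP-D3/TZVP; the set assigned the saddle point to this reaction with a trained classifier, and it reports no path followed from it at a DFT level. How high is the climb? The calculation gives a barrier in electronic energy at B3LYP-D3/TZVP in the gas phase (above the separate reactants, each as the data set optimised it on its own) that comes to 71.6 kcal/mol. On the barrier: the blind forecast of 52.0 kcal/mol for the barrier in electronic energy at B3LYP-D3/TZVP in the gas phase (above the separate reactants, each as the data set optimised it on its own) came out 19.6 kcal/mol too low. How do the two sides compare? The calculation gives a -14.9 kcal/mol reaction energy in electronic energy at B3LYP-D3/TZVP in the gas phase (between the molecules of the two sides, each as the data set optimised it on its own). And for the way back, from the imide to methane and its partner, it gives a reverse barrier in electronic energy at B3LYP-D3/TZVP in the gas phase (above the product as the data set optimised it on its own) that comes to 86.5 kcal/mol.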